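The forecaster could see the structures, the bonds that change, and the level and medium asked about, but it could see no number from the calculation. The step as drawn is `c1coc(-[c:4]2cc[c:6]([O:1][CH2:11][CH:10]=[CH2:7])[cH:8][cH:2]2)n1>>C1=C[C:4](c2ncco2)=[CH:2][C@@H:8]([CH2:7][CH:10]=[CH2:11])[C:6]1=[O:1]`.

The step drawn here, read from left to right, is a Claisen-type [3,3]-sigmatropic rearrangement of an allyl vinyl or allyl aryl ether, sulfide or amine.

Which atoms take part? In the reactant, O1 joins ring carbon C6 to an allyl group through C11, and the alkene end of that group is C7. C8 is a ring neighbour of C6, and C4, opposite C6 in the ring, carries the oxazole ring. C8-C7 forms and O1-C11 breaks. C6-O1 rises to a double bond, C11-C10 rises to a double bond, and C10-C7 drops to a single bond. The product has a carbonyl group at C6, and the allyl group now sits on C8. O1, C11, C10, C7, C8 and C6 make up the ring at the transition state, and its shape is a boat.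

How high should the barrier be? The forecaster reasoned that the benzene ring would be given up in this step. It expected the oxazolyl group on C4 to lower the barrier slightly, since that group would stand remote from C8. It judged the boat to lie above the chair alternative. The forecaster concluded with one figure for the barrier.

Where on the path should the saddle point lie? The forecaster argued that a product lying above the ether would push the transition state toward the product side. It judged the bond changes synchronous enough to make the saddle point central.

What lengths should the two bonds have at the saddle point? The forecaster pictured O1-C11 as stretched and C8-C7 as the longer of the pair. It reasoned that C8 would resist pyramidalizing until the oxygen bond was well along.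

Now the energies. The setting, unless another is named: electronic energy, ωB97M-V/def2-TZVP//B3LYP-D3(BJ)/def2-SVP, the gas phase, with a barrier measured from the reactant at its lowest located minimum. Across the whole step, the calculation gives a reaction energy of 9.6 kcal/mol between the reactant and the product, each at its lowest located minimum, in electronic energy at ωB97M-V/def2-TZVP//B3LYP-D3(BJ)/def2-SVP in the gas phase. For the climb itself, keeping the structures of the saddle point and of the minima on both sides as B3LYP-D3(BJ)/def2-SVP gave them, the barrier in electronic energy above the reactant at its lowest located minimum in the gas phase is 38.2 kcal/mol at B3LYP-D3(BJ)/def2-SVP, 39.5 kcal/mol at B3LYP/6-31G(d), 35.8 kcal/mol at B3LYP-D3(BJ)/def2-TZVP, 40.3 kcal/mol at PBE0-D3(BJ)/def2-TZVP and 45.4 kcal/mol at ωB97M-V/def2-TZVP. The blind forecast of 38.0 kcal/mol for the barrier in electronic energy above the reactant at its lowest located minimum at ωB97M-V/def2-TZVP//B3LYP-D3(BJ)/def2-SVP in the gas phase came out 7.4 kcal/mol too low.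

Next, the forming bond. The path ends with C8-C7 at 1.57 Å at the product end of the path. The optimised structure has C8-C7 at 2.28 Å at the transition state. The forecast of 2.30 Å for C8-C7 came out 0.02 Å too long, which counts as a hit.

Then the breaking bond. The path starts with O1-C11 at 1.42 Å at the reactant end of the path. Next comes O1-C11 at 2.25 Å at the transition state. The forecast of 2.00 Å for O1-C11 came out 0.25 Å too short.

What motion carries the atoms across the saddle point? The structure has a single imaginary frequency of 320i cm-1. Of the stretching of the two forming and breaking bonds in the imaginary mode, C8-C7 makes up 58%.

How far have the bonds come? Here the bond orders are of Wiberg's kind, in the IAO basis and the charges are IAO charges, at B3LYP-D3(BJ)/def2-SVP. The structure carries a bond order of 0.33 for C8-C7 at the transition state and a bond order of 0.23 for O1-C11. Elsewhere in the six-atom ring it carries a bond order of 1.49 for C6-O1 and a bond order of 1.55 for C11-C10. The ring also holds a bond order of 1.16 for C8-C6 and a bond order of 1.42 for C10-C7. C8-C7 has made 35% of its change in bond order, and O1-C11 has made 76% of its change in bond order. Along the path C8-C7 lags behind O1-C11, and along the path the bonds change in one stage. The two forming and breaking bonds have made 56% of their change in bond order on average at the transition state. The blind forecast that the transition state would be central holds: the saddle point is central.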